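The bonds to be made and broken are read off the labelled atoms of `C[C:6]#[N+:1][O-:9].COC[C:8]#[CH:4]>>COC[c:8]1[o:9][n:1][c:6](C)[cH:4]1`. The step drawn here, read from left to right, is a 1,3-dipolar cycloaddition of a nitrile oxide to an alkyne. Two molecules stand on the left. The nitrile oxide is a chain of C6, N1 and O9: C6 carries a methyl group and is joined to N1 by a triple bond, N1 bears the formal positive charge, and O9, bonded to N1, bears the formal negative one. The alkyne is methyl propargyl ether: its triple bond joins C4, which carries a hydrogen, to C8, which carries the methoxymethyl group. One molecule stands on the right, an isoxazole, whose five-membered ring runs through O9, N1, C6, C4 and C8 and has no formal charges. New in it are C6-C4 and O9-C8. No pair of atoms comes apart. Reaction energies are differences between the separate, relaxed molecules of the two sides; the comparison is of electronic energies in the gas phase; the geometries come from B3LYP-D3(BJ)/def2-SVP and stay the same at both levels. This step's reaction energy is -82.6 kcal/mol at B3LYP-D3(BJ)/def2-SVP and -85.4 kcal/mol at ωB97M-V/def2-TZVP: a shift of -2.8 kcal/mol. For this class (231 counted steps), the same change of level shifts the reaction energy by -3.5 kcal/mol in the median, by -4.5 kcal/mol to -2.6 kcal/mol in eight of ten; among those counted, this step lies inside that span. For a further step in this class, the class's rule gives its reaction energy at ωB97M-V/def2-TZVP as the one at B3LYP-D3(BJ)/def2-SVP less 3.5 kcal/mol, with a margin of 1.0 kcal/mol (how far the span above reaches from its median); that margin is on the change of level alone. This step by the rule: -82.6 kcal/mol less 3.5 kcal/mol comes to -86.1 kcal/mol, where ωB97M-V/def2-TZVP gives -85.4 kcal/mol, 0.7 kcal/mol away, inside the margin.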